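A: All the forecaster could see were the drawn structures and the list of bonds that change; no computed number reached it, neither an energy nor a length.

B: Then start from the drawing.

A: The reaction as drawn is `C[NH:8][CH:4](N)[N:3](C)[N:9]=O>>C/[N:3]=[CH:4]/N.C[NH:8][N:9]=O`. In the reactant, C4 carries three nitrogens: N8 with its methyl group, a free amino group, and N3. N3 carries a methyl group and N9, and N9 carries the oxygen.

B: And on the other side of the arrow?

A: One product keeps N3 with its methyl group, C4 and the amino group, and C4-N3 rises to a double bond. The other product holds N8 with its methyl group and N9 with its oxygen. So N8-N9 forms, C4-N8 breaks and N3-N9 breaks. The reacting atoms N8, C4, N3 and N9 form a ring of four atoms at the transition state.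

B: What did the forecaster make of that?

A: The forecaster reasoned that the nitroso group would be handed from N3 to N8 across C4. It reasoned that N3-N9 would be weak and polarised, and that N9 would readily accept a lone pair from N8.

B: And the four-membered ring, what would that cost?

A: The forecaster expected a price there, from poor orbital overlap at the migrating nitrogen. The barrier should come from weighing that price against the weak bond.

B: What about the shape of the saddle point?

A: The forecaster expected the two nitrogens to behave alike and the transfer to be roughly symmetric. It expected N3-N9 to be stretched somewhat less than the forming N8-N9 bond is still long. The transition state should stand centrally along the path.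

B: Good. How high is the climb?

A: What follows is electronic energy at ωB97M-V/def2-TZVP on geometries from B3LYP-D3(BJ)/def2-SVP in the gas phase wherever nothing else is named, with each barrier counted from the minimum at the reactant end of the path. The calculation gives a barrier of 55.0 kcal/mol in electronic energy above the minimum at the reactant end of the path at ωB97M-V/def2-TZVP//B3LYP-D3(BJ)/def2-SVP in the gas phase. The blind forecast of 32.0 kcal/mol for the barrier in electronic energy above the minimum at the reactant end of the path at ωB97M-V/def2-TZVP//B3LYP-D3(BJ)/def2-SVP in the gas phase was 23.0 kcal/mol too low.

B: And between the two ends?

A: Between them stands a reaction energy of 1.1 kcal/mol in electronic energy between the minima at the two ends of the path at ωB97M-V/def2-TZVP//B3LYP-D3(BJ)/def2-SVP in the gas phase.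

B: Now the bonds. Take the one that loses the nitroso group.

A: That bond runs from N3-N9 at 1.34 Å at the reactant end of the path to N3-N9 at 2.01 Å at the transition state. The forecast of 1.90 Å for N3-N9 was 0.11 Å too short, which counts as a hit.

B: The new bond between the nitrogens?

A: Its path ends with N8-N9 at 1.33 Å at the product end of the path, and the optimised saddle point has N8-N9 at 1.91 Å at the transition state. The forecast of 2.00 Å for N8-N9 was 0.09 Å too long, which counts as a hit. But the guess that N3-N9 would be the shorter of the two bonds at the transition state does not hold: it is the longer.

B: That leaves the bond from carbon to the methylamino nitrogen.

A: It goes from C4-N8 at 1.44 Å at the reactant end of the path to C4-N8 at 1.93 Å at the transition state. By bond order is meant the Wiberg bond order in the IAO basis, by charge the IAO charge, at B3LYP-D3(BJ)/def2-SVP.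

B: Then what of the charges on the two nitrogens that part?

A: For N3 the path runs from a charge of -0.06 e on N3 at the reactant end of the path to a charge of -0.34 e on N3 at the transition state. For N9 it runs from a charge of 0.12 e on N9 at the reactant end of the path to a charge of 0.13 e on N9 at the transition state.

B: And the bond orders at the saddle point?

A: The computed structure has a bond order of 0.57 for N8-N9, a bond order of 0.42 for C4-N8 and a bond order of 0.43 for N3-N9. The bond order of C4-N8 at the transition state, 0.42, and that of N3-N9, 0.43, are about the same. Beside them stands a bond order of 1.29 for C4-N3 at the transition state.

B: How far has each bond come?

A: N8-N9 has covered 43% of the way to its product bond order. C4-N8 has covered 58% of the way to its product bond order. N3-N9 has covered 67% of the way to its product bond order.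

B: And all of them as one?

A: On average the three forming and breaking bonds stand at 56% of their change in bond order, with a synchronicity of 0.89 at the transition state. Along the path the bonds change in one stage.

B: Where on the path does that put the saddle point?

A: The blind forecast that the transition state would be central holds: the saddle point is central.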